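`CC(C)C/[C:7](C)=[S+:4]/[O-:2].FC(F)(F)[C:9]#[CH:6]>>CC(C)C[C@@:7]1(C)[S:4][O:2][CH:6]=[C:9]1C(F)(F)F`

`COc1cccc(/[C:7](C)=[S+:4]/[O-:2])c1.FC(F)(F)[C:9]#[CH:6]>>COc1cccc([C@@:7]2(C)[S:4][O:2][CH:6]=[C:9]2C(F)(F)F)c1`

As drawn, from left to right, either reaction is a 1,3-dipolar cycloaddition of a sulfine (a thiocarbonyl oxide) to an alkyne.

Single change: the group on C7 is isobutyl in the isobutyl member and 3-methoxyphenyl in the 3-methoxyphenyl member; every other atom of the two drawings is the same. In the isobutyl member that group is joined to C7 through its methylene carbon, which leads on to a branched carbon with two methyl groups. In the 3-methoxyphenyl member it is joined through a carbon of the benzene ring, with the methoxy group meta to that point. Worth remembering: C7 is a reacting atom, one end of a new bond, and the changed group sits directly on it. In both members C7 also carries a methyl group and is double-bonded to S4, and S4 carries O2, drawn with a positive charge on S4 and a negative one on O2. The partner is the same terminal alkyne: C6 holds the hydrogen, C9 holds the trifluoromethyl group, and C9-C6 is a triple bond. Two bonds form, C7-C9 and O2-C6, and none breaks as drawn. C7-S4 drops to a single bond, and C9-C6 is drawn double in the product. Each product is a neutral five-membered ring running C7, S4, O2, C6, C9, with C7 now a stereocentre bearing the methyl group, the changed group, S4 and C9.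

Either member's barrier starts from the separated molecules; both kinds of energy rest on the geometries computed at B3LYP-D3(BJ)/def2-SVP, and the harmonic frequencies are computed there too; the numbers compared are barriers at B3LYP-D3(BJ)/def2-SVP in the gas phase; which barrier is the lower is said only for gaps over 1.0 kcal/mol; for the free energies every molecule counts as an ideal gas at 1 atm and 298.15 K; from two separated molecules a barrier in free energy also counts the free motion that is lost when the two move as one at the saddle point, which the electronic energy leaves out.

In electronic energy one finds a barrier of 8.2 kcal/mol for the isobutyl member and of 6.2 kcal/mol for the 3-methoxyphenyl member: the 3-methoxyphenyl member has the lower one, by 2.0 kcal/mol.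

For the isobutyl member the barrier in free energy is 22.4 kcal/mol, for the 3-methoxyphenyl member it is 20.1 kcal/mol; the 3-methoxyphenyl member's is the lower by 2.3 kcal/mol.

The barriers move by +14.2 kcal/mol for the isobutyl member and by +13.9 kcal/mol for the 3-methoxyphenyl member between electronic energy and free energy; with its sign, as the 3-methoxyphenyl member's barrier less the isobutyl member's, the gap reads -2.0 kcal/mol and then -2.3 kcal/mol: a move of 0.3 kcal/mol.

Taking the counted pairs of the class together, 562 pairs of 457 reactions, barriers move by 13.5 kcal/mol in the median, gaps by 0.4 kcal/mol, each taken without its sign; in eight of ten pairs the gap moves by 0.7 kcal/mol at most; among the 276 pairs with a called gap in electronic energy the order is the same in free energy for 221, the other way round for none and too close to call for 55; this pair is among those counted.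

Turning to a further pair of the class, carry the gap over from electronic energy to free energy unchanged and allow 0.7 kcal/mol, which covers eight cases of ten; a barrier by itself moves by 13.5 kcal/mol in the median, at least twice as far as a gap (0.4 kcal/mol); these numbers are on the change of the kind of energy alone, not on how true the harmonic treatment is.

With 0.3 kcal/mol, the move of this pair's gap lies within the 0.7 kcal/mol that eight of ten keep; the 3-methoxyphenyl member has the lower barrier in electronic energy and in free energy alike: the order holds.

How often such an estimate holds was counted on some computed cases of the class; for further cases it may hold less often.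

The def2-SVP basis is too small for the bonds of oxidised sulfur. B3LYP-D3(BJ)/def2-SVP puts the electronic barriers too low: on the same geometries ωB97M-V/def2-TZVP gives 19.1 kcal/mol for the isobutyl member and 16.7 kcal/mol for the 3-methoxyphenyl member.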